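Read the reaction as drawn, `CO[C:4](=[O:2])[N-:1][N+:9]#[C:6]CC(C)C>>CO[c:4]1[o:2][c:6](CC(C)C)[n:9][n:1]1`, and ask which groups sit at the reacting atoms: you find an isobutyl group on C6 and a methoxy group on C4. As drawn, from left to right, this step is a ring closure of an N-acyl nitrile imine to a 1,3,4-oxadiazole. The ring closes through the carbonyl oxygen of the alkoxycarbonyl group on nitrogen, not through that group's alkoxy oxygen. On the left, C6 is triple-bonded to N9, which has a formal plus charge. N9 is joined to N1, which has a formal minus charge. N1 is bonded to C4, the carbonyl carbon, and O2 is the oxygen double-bonded to C4. What stands on the right? One neutral molecule with a ring of five atoms. Two of them are adjacent nitrogens, two are carbons and one is an oxygen. Which bond is new? C6-O2 forms, and O2 links C6 to C4 in the ring. Is any bond gone? None is lost outright; what differs elsewhere is the drawn bond order. C4-O2 drops to a single bond. N1-C4 rises to a double bond. C6-N9 is triple on the left and double on the right. Electronic energies in the gas phase are used throughout; by reaction energy is meant the difference between the reactant and the product, each at its lowest located minimum; one set of geometries, optimised at B3LYP-D3(BJ)/def2-SVP, serves both levels. At M06-2X/def2-TZVP this step's reaction energy is -25.3 kcal/mol; at ωB97M-V/def2-TZVP it is -28.5 kcal/mol; the shift is -3.2 kcal/mol. Among the 134 steps counted for this class, the median shift is -3.3 kcal/mol, with eight of ten between -3.6 kcal/mol and -3.1 kcal/mol; this step, one of those counted, lies inside that span. For a further step in this class, the estimate of the reaction energy at ωB97M-V/def2-TZVP is the value at M06-2X/def2-TZVP less 3.3 kcal/mol; 0.3 kcal/mol is the margin, as far as that span reaches from the median; it is the shift's spread that the margin measures: how near either level comes to the true value is another matter. Worked on this step, -25.3 kcal/mol less 3.3 kcal/mol makes -28.6 kcal/mol, where ωB97M-V/def2-TZVP gives -28.5 kcal/mol; the two values lie 0.1 kcal/mol apart, inside the margin.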